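Which bonds form and which break in these two reactions? `C#[C:12][CH2:7][N:13]1C[CH2:2]1>>C1[N+:13]([CH2-:7])=[CH:2]1.C#[CH:12]` is the first reaction, and `C[CH2:11][C:5](=O)[CH:10](C)[CH:8]=O>>C[CH:10]=[C:5]=O.C[CH2:11][CH:8]=O` is the second reaction.

Take the first reaction and keep to the list of bonds. One bond forms and two bonds break. In the aziridine on the left, C12-H2 forms, C12-C7 breaks and C2-H2 breaks, all in the same step. Now read the starting molecule along its chain. It opens with a terminal alkyne: a carbon-carbon triple bond with one hydrogen on its outer carbon. C12 is the inner alkyne carbon, the one that bears the side chain. C7 is a methylene group that joins C12 to N13, and N13 is the nitrogen of a three-membered ring. That ring holds N13, C2 and one unlabelled methylene carbon. C2 is a methylene carbon as well, and H2 is one of its two hydrogens. So the hydrogen that moves starts on the ring and ends on the alkyne. H2 leaves C2 and lands on C12, and C12 now has a hydrogen where it used to have C7. The two alkyne carbons go off as acetylene, `C#[CH:12]`, a molecule with a triple bond and a hydrogen on each end. The other product is `C1[N+:13]([CH2-:7])=[CH:2]1`. It keeps the three-membered ring, which now has a carbon-nitrogen double bond in the drawing and one hydrogen on C2. C7 stays attached to N13 outside the ring, as a methylene end with a formal negative charge, and N13 carries a formal positive charge. The starting molecule has no charge on any atom, so the drawing of this product holds something new: a plus and a minus on neighbouring atoms.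

Now the second reaction. Again one bond forms and two bonds break, and here one more bond changes in the drawing. In the keto aldehyde on the left, C11-C8 forms, C10-C8 breaks and C11-C5 breaks in the same step, and C10-C5 rises to a double bond. The starting molecule is an open chain with two carbonyl groups. C5 is the ketone carbon. On one side it bears an ethyl group, attached through C11, the methylene carbon of that group. On the other side it is bonded to C10. C10 carries one hydrogen and a methyl group, and it is bonded in turn to C8. C8 is the aldehyde carbon, with its oxygen and its one hydrogen. So the ethyl group is what moves: it leaves C5 and lands on C8, the aldehyde carbon. The reacting atoms C11, C5, C10 and C8 form a ring of four atoms at the transition state. C8 goes off with the ethyl group as propanal, `C[CH2:11][CH:8]=O`, and it keeps its oxygen and its hydrogen. The other product is `C[CH:10]=[C:5]=O`, a ketene. C10 keeps its hydrogen and its methyl group, C5 keeps its oxygen, and the two carbons now share a double bond, with a second double bond running from C5 to that oxygen. The starting molecule holds a ketone and an aldehyde; at the end one aldehyde is left, and the ketone carbon has become the middle atom of the ketene.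

Put the two drawings next to each other. Each lists one bond that forms and two that break. The aziridine breaks one carbon-carbon bond and one bond to hydrogen; the keto aldehyde breaks two carbon-carbon bonds. The new bond in the aziridine ends on a hydrogen; the new bond in the keto aldehyde joins two carbons. What travels in the aziridine is one hydrogen atom, and what travels in the keto aldehyde is a whole ethyl group with its five hydrogens. Every hydrogen of the keto aldehyde stays on the carbon that carried it. The aziridine has one nitrogen and no oxygen, the keto aldehyde two oxygens and no nitrogen. The three-membered ring comes through the first reaction whole, and the second reaction has no ring on either side of the arrow. Likewise the triple bond of the alkyne goes out as a triple bond, and the two oxygens stay on their carbons. Reading one drawing against the other, in the first reaction a hydrogen is among the atoms whose bonds form or break, in the second reaction none is; both start from one molecule and end as more than one; the two are paired because their electronic barriers lie within 5.0 kcal/mol, their heavy atoms within three, they share no molecule and are not of one class.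

Each starting molecule is drawn neutral, and each pair of products is neutral overall. The level is ωB97M-V/def2-TZVP on geometries from B3LYP-D3(BJ)/def2-SVP in the gas phase throughout; each barrier is counted from the minimum at the reactant end of the path. Zero-point and thermal terms come from a frequency calculation at B3LYP-D3(BJ)/def2-SVP, at 298.15 K. For the first reaction, in kcal/mol: 84.0 in electronic energy, 79.5 with zero-point energy, 79.6 as an enthalpy, 79.4 as a free energy (harmonic, 1 atm), 79.4 as a free energy (low modes after Grimme, 1 M). The second reaction's barrier in kcal/mol: electronic energy 83.7; with zero-point energy 81.1; enthalpy 81.0; free energy (harmonic, 1 atm) 81.5; free energy (low modes after Grimme, 1 M) 81.2. From 1 atm to 1 M neither free-energy barrier moves: in each reaction one species becomes one saddle point. The low modes' treatment after Grimme moves the first reaction's barrier by 0.0 and the second's by -0.3 kcal/mol in the last step, apart from the standard state.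

In electronic energy the two barriers lie within 1.0 kcal/mol of each other; in free energy (low modes after Grimme, 1 M) the second reaction's is the higher by 1.8 kcal/mol. Step by step, the first reaction's barrier less the second's changes by -1.9 with zero-point energy, by +0.2 on the way to enthalpy, by -0.7 on the way to free energy and by +0.3 kcal/mol in the last step: together -2.1 kcal/mol, from +0.3 kcal/mol in electronic energy to -1.8 kcal/mol in free energy (low modes after Grimme, 1 M); a plus raises the first reaction's barrier against the second's. No other step moves the gap as far as zero-point energy does; in 81 of every 100 pairs of this kind (a hydrogen at the changing bonds in one reaction alone; both from one molecule to more than one) drawn as this one is, computed alike, in which one step leads at all, the same step leads. With zero-point energy the first reaction's barrier changes by -4.5 and the second reaction's by -2.6 kcal/mol: the lower step, by 1.9 kcal/mol, is the first reaction's.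

C2-H2 joins a ring carbon of the aziridine, the neighbour of N13, to one of its two hydrogens. Above 2,500 cm-1 the first reaction has seven modes in the reactant and six at the saddle point, the second ten and ten; in both the first count equals the number of bonds to hydrogen atoms; the first reaction has one such mode fewer at its saddle point and one bond to hydrogen that breaks, C2-H2; the second reaction has none fewer and none that breaks. For the bonds to hydrogen on each drawing and for everything else, the first reaction's zero-point step has -4.2 from the modes above 2,500 cm-1 and -0.3 kcal/mol from all other modes together, the second's -0.1 and -2.5 kcal/mol: the part of the modes above 2,500 cm-1 is the lower in the first reaction, by 4.1 kcal/mol. Our pair has a hydrogen that travels in the aziridine and an ethyl group that travels in the keto aldehyde: in this pair, as in 82 of 100 of its kind, the lower zero-point step is that of the reaction with a hydrogen among the atoms whose bonds form or break; here every pair of the kind is counted, whichever step leads, and only the two zero-point steps are compared. Stretches of bonds to hydrogen make up the modes above 2,500 cm-1; the first reaction's saddle point has one such stretch fewer than the reactant, that of the bond to hydrogen that breaks, and that stretch's zero-point energy comes off the barrier; all other modes together take back 2.2 kcal/mol of the 4.1 kcal/mol that the modes above 2,500 cm-1 put between the two zero-point steps.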